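What, if anything, separates the path to the trans lactone from the path to the cis lactone when `O=C=CCl` meets `O=CCF`? Nothing can be judged until the structures have been read. With labels on the reacting atoms, the two partners are `O=[C:8]=[CH:9]Cl` and `FC[CH:1]=[O:4]`. The trans lactone path is `O=[C:8]=[CH:9]Cl.FC[CH:1]=[O:4]>>O=[C:8]1[C@@H:9](Cl)[C@H:1](CF)[O:4]1`, and the cis lactone path is `O=[C:8]=[CH:9]Cl.FC[CH:1]=[O:4]>>O=[C:8]1[C@@H:9](Cl)[C@@H:1](CF)[O:4]1`.

Each product is a ring of four atoms, three of them carbon and one oxygen. C9 carries the chlorine, C1 carries the fluoromethyl group, and C8 keeps its doubly bonded oxygen, so it ends up as the carbonyl carbon of the lactone. On both paths C9-C1 forms and C8-O4 forms, while C9-C8 drops to a single bond and C1-O4 drops to a single bond. The list of changing bonds is therefore one list for both paths. They go by the names of their products, and the two drawn products differ in the configuration at C1.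

A sceptic has three things to ask. How far have the bonds come at each transition state? How high is each barrier from the common zero? Can a winner be named from those barriers at all?

Progress needs a measure, and here the bond orders are of Wiberg's kind, in the IAO basis, at B3LYP-D3(BJ)/def2-SVP. Take C8-O4, where O4 of one partner meets C8 of the other: C8-O4 has made 43% of its change in bond order at the transition state of the trans lactone path. On the other path, C8-O4 has made 33% of its change in bond order at the transition state of the cis lactone path, and at the transition state of the cis lactone path, C8-O4 and C9-C1 are about equally far along. Where do these saddle points stand along their paths? The transition state is early in both paths.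

Height is the next thing to know, and for it energies are given in electronic energy at ωB97M-V/def2-TZVP//B3LYP-D3(BJ)/def2-SVP in the gas phase, unless something else is named, and a barrier is counted from the separated molecules. For the two barriers themselves, the barrier in electronic energy above the separated molecules at ωB97M-V/def2-TZVP//B3LYP-D3(BJ)/def2-SVP in the gas phase on the trans lactone path, 18.4 kcal/mol, and that on the cis lactone path, 18.2 kcal/mol, are about the same. Is there a gap worth naming? The barrier in electronic energy above the separated molecules at ωB97M-V/def2-TZVP//B3LYP-D3(BJ)/def2-SVP in the gas phase of the cis lactone path and that of the trans lactone path lie 0.2 kcal/mol apart, which counts as about the same. As for a verdict, the cis lactone path and the trans lactone path lie too close to name a winner.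

That leaves the transition states themselves to examine. Do they share anything in their overall progress? The two paths are about the same in the mean share of their change in bond order that the two forming bonds have made and the share of its change in bond order that C9-C1 has made, all at the transition state. Then where do they part? One place is the carbon-oxygen bond that closes the ring: the share of its change in bond order that C8-O4 has made at the transition state of the cis lactone path, 33%, is smaller than that at the transition state of the trans lactone path, 43%. What of the synchronicity? The synchronicity at the transition state of the cis lactone path, 0.95, is larger than that at the transition state of the trans lactone path, 0.78.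

Do the two products tell the paths apart once they have relaxed? The reaction energy in electronic energy between the separate, relaxed molecules of the two sides at ωB97M-V/def2-TZVP//B3LYP-D3(BJ)/def2-SVP in the gas phase on the trans lactone path, -39.9 kcal/mol, is lower than that on the cis lactone path, -38.5 kcal/mol. One check on the barriers remains: the barrier in electronic energy above the separated molecules at B3LYP-D3(BJ)/def2-SVP in the gas phase on the trans lactone path, 13.5 kcal/mol, and that on the cis lactone path, 13.9 kcal/mol, are about the same.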